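Cyclopentadiene, `[CH:8]1=[CH:9]C[CH:6]=[CH:5]1`, carries a methylene group between its diene ends C9 and C6, each of which also bears one hydrogen; the thiocarbonyl compound `C[C:4](C)=[S:7]` has two methyl groups on C4, which is double-bonded to S7. The reaction as drawn is `C1[CH:9]=[CH:8][CH:5]=[CH:6]1.C[C:4](C)=[S:7]>>C[C:4]1(C)[C@H:9]2C[C@H:6]([CH:5]=[CH:8]2)[S:7]1`. As drawn, from left to right, this step is a hetero-Diels-Alder reaction of a diene with a thiocarbonyl compound. The C9-C4 and C6-S7 bonds form, joining the carbon end of the thiocarbonyl group to C9 and its sulfur end to C6. C4-S7 drops to a single bond, C9-C8 and C5-C6 each drop to a single bond, and C8-C5 rises to a double bond. In the product `C[C:4]1(C)[S:7][C@H:6]2[CH:5]=[CH:8][C@@H:9]1C2`, a new ring runs through C4, C9, C8, C5, C6 and S7, with the methylene group bridging C9 and C6; C4 now bears two methyl groups, C9 and S7, and S7 links C4 to C6. The geometries come from B3LYP-D3(BJ)/def2-SVP; the barriers, electronic energies in the gas phase, count from the separated molecules. The barrier of this step: 15.2 kcal/mol at B3LYP/def2-SVP; 4.7 kcal/mol at B3LYP-D3(BJ)/def2-SVP; the move, -10.5 kcal/mol. Among the 148 steps of its class computed alike the median move is -12.4 kcal/mol; between -14.7 kcal/mol and -9.6 kcal/mol lie eight of ten: this step lies inside that span. In eight of ten or more of these steps the class's median, added to the barrier at B3LYP/def2-SVP, gave the barrier at B3LYP-D3(BJ)/def2-SVP to within 2.8 kcal/mol: on a next step of the class computed alike allow for that much. This step's own barriers, 15.2 kcal/mol at B3LYP/def2-SVP and 4.7 kcal/mol at B3LYP-D3(BJ)/def2-SVP, differ by 10.5 kcal/mol; the class's median added gives a sum of 2.8 kcal/mol, 1.9 kcal/mol away: within the allowance. This step is one of the 148 steps counted.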